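Which groups sit on the reacting atoms in `C[C@@:9]1([CH:2]=O)[CH:8]=[CH:1][CH:6]=[C:5]1C1CC1>>C[C:9]1=[CH:8][CH:1]=[CH:6][C@:5]1(C1CC1)[CH:2]=O`? The molecule on the left is built on a five-membered carbon ring. C9 is its one saturated ring carbon, and it carries a methyl group and a formyl group, whose carbon is C2. Besides its link to C9, C2 bears one hydrogen and a double bond to oxygen. The ring neighbours of C9 are C8 and C5. C5 carries a cyclopropyl group and no hydrogen, while C8, C1 and C6 each carry one hydrogen. The ring double bonds lie between C8 and C1 and between C5 and C6. C9 is drawn with a defined configuration.

The step drawn here, read from left to right, is a [1,5]-sigmatropic shift of an acyl group around a cyclopentadiene ring.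

Which bonds change at the formyl carbon? The C2-C9 bond breaks and the C2-C5 bond forms. C9 and C5 are ring neighbours, so C2 ends on the atom adjacent to the one it left. The carbon-oxygen double bond and the hydrogen on C2 are drawn alike on both sides.

What changes in the ring itself? C9-C8 rises to a double bond, and C6-C1 rises to a double bond. C5-C6 drops to a single bond, and C1-C8 drops to a single bond.

What is new in the product `C[C:9]1=[CH:8][CH:1]=[CH:6][C@@:5]1([CH:2]=O)C1CC1`? C5 is now the saturated ring carbon, bearing both the formyl group and the cyclopropyl group, and it is drawn with a defined configuration. C9 bears the methyl group alone and belongs to a ring double bond.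

Barriers from the reactant at its lowest located minimum, in electronic energy, in the gas phase, on geometries optimised at B3LYP-D3(BJ)/def2-SVP. At B3LYP-D3(BJ)/def2-SVP this step's barrier is 14.2 kcal/mol, at ωB97M-V/def2-TZVP 14.9 kcal/mol: a move by +0.7 kcal/mol. The 136 steps of its class computed alike show +2.2 kcal/mol in the median for that change, eight of ten between 0.0 kcal/mol and +3.3 kcal/mol: this step lies inside that span. Add the class's median to a barrier at B3LYP-D3(BJ)/def2-SVP: in eight of ten or more of these steps the sum lay within 2.2 kcal/mol of the barrier at ωB97M-V/def2-TZVP; on a next step of the class allow for as much. For this step too the sum came within the allowance: 16.4 kcal/mol, 1.5 kcal/mol from its barrier at ωB97M-V/def2-TZVP; with nothing added the two barriers lie 0.7 kcal/mol apart; this step is one of the 136 steps counted.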